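Seeing only `c1([C@H](C)c2c([c:6](nc(n2)SC2CCCCC2)[O-:8])C)c(cccc1F)F.C(=C)[CH2:5][Br:2]>>[c:6]1(c(c([C@H](c2c(cccc2F)F)C)nc(n1)SC1CCCCC1)C)[O:8][CH2:5]C=C.[Br-:2]`, the forecaster reasoned that O8 would be a stabilized oxyanion, considerably less eager than a simple alkoxide.

As drawn, the step is a displacement of halide from an alkyl halide by an aryloxide.

The substrate is built on a six-membered ring with two nitrogen atoms. That ring bears a cyclohexylsulfanyl group, a methyl group and a carbon carrying a methyl and a difluorophenyl group. The formal negative charge stands on O8, which is attached to C6. In the allyl bromide, C5 lies between the vinyl group and Br2. O8-C5 forms and C5-Br2 breaks.

The forecaster argued that the negative charge would spread onto the two ring nitrogens. It reasoned that the ring, the sulfur substituent and the difluorophenyl group would help carry that charge. O8 should then behave like an electron-poor phenoxide. The forecaster judged the approach to C5 open, with C5 a primary carbon. The adjacent vinyl group should lower the barrier relative to a saturated primary bromide. Bromide should be a good leaving group, but the forecaster expected only moderate exothermicity. Contacts between the allyl hydrogens and the anion should also raise the apparent barrier. For the geometry, the forecaster pictured a roughly central transition state. The carbon-bromine bond should stretch there, and the forming carbon-oxygen bond should remain long.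

Gas-phase electronic energy is meant, counted from the complex of the two partners, unless said otherwise. The source of both geometries and energies is a neural network potential named OrbMol v2.

The step itself comes with a 13.4 kcal/mol barrier. The blind forecast of 12.0 kcal/mol for the barrier lay 1.4 kcal/mol too low. The path was followed from one starting conformer.

The charges and the Wiberg bond orders are from GFN2-xTB. Around O8 the optimised structure has a bond order of 0.27 for O8-C5 at the transition state next to a bond order of 1.42 for C6-O8. The bond to bromine shows a bond order of 0.49 for C5-Br2. Between the two reactants, the substrate has given up charge at the saddle point, and the allyl bromide has taken up charge at the saddle point.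

Distances come next. For the breaking bond the calculation shows C5-Br2 at 1.98 Å at the reactant end of the path, set beside a C5-Br2 separation of 2.46 Å at the transition state. The forecast of 2.33 Å for C5-Br2 turned out 0.13 Å too short. The forming bond shows O8-C5 measuring 1.46 Å at the product end of the path and O8-C5 measuring 2.09 Å in the transition state. The guess of 2.03 Å for O8-C5 proved 0.06 Å too short. The potential approximates ωB97M-V in def2-TZVPD.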